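The bonds to be made and broken are read from the reaction as drawn, `[CH:9]#[N+:8][CH2-:6].C[C:7]#[C:5]c1ccc(F)cc1>>C[C:7]1=[C:5](c2ccc(F)cc2)[CH2:6][N:8]=[CH:9]1`. The step drawn here, read from left to right, is a 1,3-dipolar cycloaddition of a nitrile ylide to an alkyne. Two bonds have to be made, C9-C7 and C6-C5, and neither molecule loses an atom or a group, so no bond has to be broken outright. One molecule, `[CH:9]#[N+:8][CH2-:6]`, is a chain of three heavy atoms: C9, N8 and C6. C9 bears one hydrogen and is triply bonded to N8, which carries the formal positive charge. C6 bears two hydrogens and the formal negative charge, and it is singly bonded to N8. Beyond these hydrogens the chain carries no substituent, and its two ends, C9 and C6, are the atoms that take up the new bonds. The other molecule, `C[C:7]#[C:5]c1ccc(F)cc1`, is an alkyne with two different ends. C7 bears a methyl group, C5 bears a para-fluorophenyl group, and neither alkyne carbon bears hydrogen. C7-C5 is the triple bond of this molecule, and it drops to a double bond in the same step. The pairing as drawn joins C9, the carbon with one hydrogen, to the methyl-bearing C7, and C6, the methylene end, to the aryl-bearing C5. N8-C6 is drawn as a single bond on both sides of the arrow. The product, `C[C:7]1=[C:5](c2ccc(F)cc2)[CH2:6][N:8]=[CH:9]1`, is a neutral ring of five atoms, one of them nitrogen, with two double bonds. In it, C9 keeps its hydrogen and is double bonded to N8, C6 is a methylene carbon between N8 and C5, and the methyl and para-fluorophenyl groups stand on the neighbouring carbons C7 and C5. Both barriers count from the separated molecules, at B3LYP-D3(BJ)/def2-SVP in the gas phase, with geometries and harmonic frequencies of that level; in this class two molecules meet at the saddle point. The energy that vibrations keep at absolute zero, the zero-point energy, differs between starting point and saddle point: that difference is added. This reaction's barrier: 8.5 kcal/mol in electronic energy, 9.6 kcal/mol with zero-point energy; the correction is +1.1 kcal/mol. 31 reactions counted for the class: a median correction of +0.7 kcal/mol, four in five between +0.4 kcal/mol and +1.1 kcal/mol. What to try on a further reaction of the class: add 0.7 kcal/mol, allow a margin of 0.4 kcal/mol; at least four cases in five stayed inside that. 8.5 kcal/mol plus 0.7 kcal/mol makes 9.2 kcal/mol; computed: 9.6 kcal/mol; the gap, 0.4 kcal/mol, lies inside the margin.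

How often such an estimate holds was counted on some computed cases of the class; for further cases it may hold less often.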